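`O=C(C(F)(F)F)/[CH:3]=[CH:8]/[O:5][CH2:6][C:9]#[CH:2]`

We begin with what sits on the reacting atoms. C3 carries the trifluoroacetyl group and is joined by a double bond to C8. C8 carries O5, and O5 leads through the methylene carbon C6 to C9, which is triply bonded to the terminal carbon C2. The step as drawn is `O=C(C(F)(F)F)/[CH:3]=[CH:8]/[O:5][CH2:6][C:9]#[CH:2]>>O=C(C(F)(F)F)[C@@H:3]([CH:2]=[C:9]=[CH2:6])[CH:8]=[O:5]`.

As drawn, from left to right, this step is a propargyl Claisen-type [3,3]-sigmatropic rearrangement to an allene.

Reading across the arrow, C3-C2 forms and O5-C6 breaks. C8-O5 rises to a double bond, C6-C9 gains double-bond character, C2-C9 drops from a triple to a double bond, and C3-C8 drops to a single bond. On the right, C2, C9 and C6 make up the allene. At the transition state the reacting atoms form a ring of six atoms, with the s-cis arrangement of the ketone.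

What would one expect from these structures? The forecaster reasoned that the ketone on C3 should stabilize electron density moving toward that carbon. It reasoned that this should bring the barrier below that of the unsubstituted parent. The forecaster judged that the s-cis carbonyl should stay conjugated through the transition state. For the energy of the step, the forecaster argued that the allene should cost energy against a conjugated diene. It reasoned that the conjugation of the enol ether double bond with the ketone would be lost as well. The forecaster concluded that the new carbonyl at C8 and the new carbon-carbon bond should still leave the step exothermic.

Now we need a convention: unless something else is named, an energy here is an electronic energy at ωB97M-V/def2-TZVP on geometries from B3LYP-D3(BJ)/def2-SVP in the gas phase, and a barrier is counted from the reactant at its lowest located minimum. How high is the climb? The calculation gives a barrier in electronic energy above the reactant at its lowest located minimum at ωB97M-V/def2-TZVP//B3LYP-D3(BJ)/def2-SVP in the gas phase that comes to 36.1 kcal/mol.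

The blind forecast of 27.0 kcal/mol for the barrier in electronic energy above the reactant at its lowest located minimum at ωB97M-V/def2-TZVP//B3LYP-D3(BJ)/def2-SVP in the gas phase was 9.1 kcal/mol too low.

We go through the kinds of energy on the board. With zero-point energy included, we write a barrier in electronic energy with zero-point energy above the reactant at its lowest located minimum at ωB97M-V/def2-TZVP//B3LYP-D3(BJ)/def2-SVP in the gas phase that comes to 33.9 kcal/mol. The enthalpy of activation is the heat content of the saddle point minus that of the reactant, with vibrational energy counted for both. Here we have a barrier in enthalpy above the reactant at its lowest located minimum at ωB97M-V/def2-TZVP//B3LYP-D3(BJ)/def2-SVP in the gas phase that comes to 33.6 kcal/mol. Next comes a barrier in free energy (harmonic, 1 atm) above the reactant at its lowest located minimum at ωB97M-V/def2-TZVP//B3LYP-D3(BJ)/def2-SVP in the gas phase that comes to 35.2 kcal/mol. The treatment of the low modes brings us to a barrier in free energy (low modes after Grimme, 1 atm) above the reactant at its lowest located minimum at ωB97M-V/def2-TZVP//B3LYP-D3(BJ)/def2-SVP in the gas phase that comes to 34.6 kcal/mol. With the standard state changed, we arrive at a barrier in free energy (low modes after Grimme, 1 M) above the reactant at its lowest located minimum at ωB97M-V/def2-TZVP//B3LYP-D3(BJ)/def2-SVP in the gas phase that comes to 34.6 kcal/mol.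

From where do we count? The minimum at the reactant end of the path is a starting point of its own, and from there we write a barrier in electronic energy above the minimum at the reactant end of the path at ωB97M-V/def2-TZVP//B3LYP-D3(BJ)/def2-SVP in the gas phase that comes to 36.1 kcal/mol.

Where does the step lead? The path ends with a -12.4 kcal/mol reaction energy in electronic energy between the minima at the two ends of the path at ωB97M-V/def2-TZVP//B3LYP-D3(BJ)/def2-SVP in the gas phase. We also note a -12.6 kcal/mol reaction energy in electronic energy between the minima at the two ends of the path at B3LYP-D3(BJ)/def2-SVP in the gas phase. The board carries a -12.2 kcal/mol reaction energy in electronic energy between the separate, relaxed molecules of the two sides at ωB97M-V/def2-TZVP//B3LYP-D3(BJ)/def2-SVP in the gas phase. The blind forecast of -10.0 kcal/mol for the reaction energy in electronic energy between the separate, relaxed molecules of the two sides at ωB97M-V/def2-TZVP//B3LYP-D3(BJ)/def2-SVP in the gas phase was 2.2 kcal/mol too high.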